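`CC(C)/[CH:7]=[S+:4]/[O-:1].c1csc([CH:5]=[CH2:8])c1>>CC(C)[C@H:7]1[S:4][O:1][CH2:8][C@@H:5]1c1cccs1`

`CC(C)/[CH:7]=[S+:4]/[O-:1].CN(C)C(=O)[CH:5]=[CH2:8]>>CC(C)[C@@H:7]1[S:4][O:1][CH2:8][C@H:5]1C(=O)N(C)C`

One class holds both reactions shown: taken from left to right as drawn, either one is a 1,3-dipolar cycloaddition of a sulfine (a thiocarbonyl oxide) to an alkene.

Same in both: the left-hand side holds the sulfine `CC(C)/[CH:7]=[S+:4]/[O-:1]`, with S4 between C7 and O1, a formal plus on S4, a formal minus on O1, and an isopropyl group on C7. Its partner on the left is an alkene with the double bond C5-C8, where C8 is a methylene end. The right-hand side of each reaction is one molecule: a five-membered ring running C7, S4, O1, C8, C5 and back to C7, with no formal charges. Two bonds form, C7-C5 and O1-C8. C7-S4 and C5-C8 each drop to a single bond. No drawn connection between atoms is gone.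

The one changed group sits on C5. The 2-thienyl member has the alkene `[CH2:8]=[CH:5]c1cccs1`, with a 2-thienyl group joined to C5 through a ring carbon. The dimethylcarbamoyl member has the alkene `[CH2:8]=[CH:5]C(=O)N(C)C`, with a dimethylcarbamoyl group joined to C5 through its carbonyl carbon. C5 is itself an atom whose bonds change, and the group stands directly on it on both sides: on an alkene carbon on the left, on the ring carbon bonded to C7 and C8 on the right.

For both members the reaction energy is taken between the separate, relaxed molecules of the two sides, right-hand side less left-hand side; a difference of 1.0 kcal/mol or less is too close to call; above that, the lower reaction energy is the more negative or less positive one; only the kind of energy changes; level and medium stay B3LYP-D3(BJ)/def2-SVP and the gas phase; neither kind of energy has structures of its own: structures and harmonic frequencies are those of B3LYP-D3(BJ)/def2-SVP; free energy is meant at 298.15 K, with each molecule as an ideal gas at 1 atm; a product that is one molecule has less free motion than the two reactants had, and only the free energy counts that loss of entropy.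

In electronic energy the reaction energy of the 2-thienyl member is -41.0 kcal/mol and that of the dimethylcarbamoyl member -45.3 kcal/mol; the dimethylcarbamoyl member's reaction energy is the lower of the two, by 4.3 kcal/mol.

The 2-thienyl member has a reaction energy of -23.5 kcal/mol in free energy, the dimethylcarbamoyl member one of -26.0 kcal/mol; the two differ by 2.5 kcal/mol, with the dimethylcarbamoyl member the lower.

The difference, the dimethylcarbamoyl member's reaction energy less the 2-thienyl member's, is itself a reaction energy: that of a formal exchange, the dimethylcarbamoyl member's reaction run forwards and the 2-thienyl member's run backwards.

The step from electronic energy to free energy changes the reaction energy of the 2-thienyl member by +17.5 kcal/mol and that of the dimethylcarbamoyl member by +19.3 kcal/mol; the difference was -4.3 kcal/mol and becomes -2.5 kcal/mol: a change of 1.8 kcal/mol.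

The count for this class covers 480 pairs built from 376 reactions: by size, reaction energies shift by 18.6 kcal/mol in the median and differences change by 0.5 kcal/mol; eight in ten differences change by no more than 1.0 kcal/mol; a lower member is named in electronic energy in 374 pairs; in free energy that member stays lower in 337, gives way in none, and the call is too close in 37; this pair was itself counted.

For one more pair from the class, the difference in electronic energy is kept as the estimate in free energy, with 1.0 kcal/mol either way covering eight cases out of ten; the lower member stays the lower in 337 of 374 pairs that can be ranked; for a single reaction energy the median shift is 18.6 kcal/mol, two times the difference's 0.5 kcal/mol or more; the 1.0 kcal/mol reflects how the differences scatter, not how accurate the harmonic treatment is.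

This pair's own difference changes by 1.8 kcal/mol between the two settings, outside the rule's 1.0 kcal/mol; in electronic energy as in free energy, the lower reaction energy belongs to the dimethylcarbamoyl member.

How often such an estimate holds was counted on some computed cases of the class; for further cases it may hold less often.

A basis as small as def2-SVP describes oxidised sulfur poorly. The electronic reaction energies are better taken from ωB97M-V/def2-TZVP, which on the same geometries gives -33.1 kcal/mol for the 2-thienyl member and -36.6 kcal/mol for the dimethylcarbamoyl member.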